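Look at what sits on the reacting atoms, and read it straight off the drawing: `COc1cccc(-c2ccc[c:7]([N:4]=[N+:9]=[N-:3])[n:8]2)c1>>COc1cccc(-c2ccc[c:7]3[n:4][n:9][n:3][n:8]23)c1`. What does C7 carry? C7 is a carbon of the pyridine ring, and it bears the azide group through N4. What stands next to C7? On one side is N8, the pyridine nitrogen, and on the other side is a ring carbon with a hydrogen on it. And what stands next to N8? Its neighbours are C7 and the ring carbon that carries the aryl group, a phenyl ring with a methoxy group meta to the bond between the two rings. N8 therefore has the azide-bearing carbon on one side and the aryl-bearing carbon on the other. Now the azide group itself. It is a chain of three nitrogens, N4, N9 and N3, drawn with a formal positive charge on N9 and a formal negative charge on N3, the end of the chain.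

The step drawn here, read from left to right, is an azide-tetrazole ring closure.

What changes between the two structures? Compare the azide `COc1cccc(-c2ccc[c:7]([N:4]=[N+:9]=[N-:3])[n:8]2)c1` with the product `COc1cccc(-c2ccc[c:7]3[n:4][n:9][n:3][n:8]23)c1`. One bond forms, N8-N3, and it joins the end of the azide chain to the pyridine nitrogen. No bond breaks: every connection on the left is still there on the right. N3 has one neighbour on the left and two on the right. N8 goes from two neighbours to three. The product has a five-membered ring fused to the six-membered pyridine ring, and the two rings share C7 and N8. The formal charges of the azide group are gone from the drawing of the product.

What of the other bonds of the chain? C7-N4 is drawn as a single bond on the left and N9-N3 as a double bond, and on the right each of them is drawn as a bond of the new ring. The aryl group and its methoxy group appear unchanged on both sides, on the same pyridine carbon.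

A bond's progress is the share made of its change in Wiberg bond order from end to end of the path; the energies, electronic, in the gas phase, at B3LYP-D3(BJ)/def2-SVP, count from the minimum at the reactant end of the path. The barrier comes to 20.6 kcal/mol, the reaction energy to +2.9 kcal/mol. The saddle point in numbers: N8-N3 1.97 Å (bond order 0.46). At the saddle point the forming bond has come 38% of its way; its class, 382 steps computed alike, has a median of 36%, with eight of ten from 23% to 39%: this step lies at the upper edge of that span, within a point of its end. These steps split at their median reaction energy, +0.9 kcal/mol: the half with the lower reaction energies has its saddle points at a median of 25%, the other half at 38%: in this class the bonds have come less far at the saddle points of the steps with the lower reaction energies; this step is of the half with the higher reaction energies. Its class beside two others computed alike, in the order of their median reaction energies; each gives that median and the median of how far the bonds have come at the saddle points: 145 steps of the kind a 1,3-dipolar cycloaddition of an azide to an alkyne: -66.6 kcal/mol, 22%; 251 steps of the kind a [2+2] cycloaddition of two ketenes to a 4-alkylidene beta-lactone (the diketene type): -30.8 kcal/mol, 33%; this step's own class, 382 steps: +0.9 kcal/mol, 36%. In this step's class the bonds have come within 13 points of the class's median in eight of ten or more of the steps: so much to allow for on a next step of the class; less far the lower that next step's reaction energy. B3LYP-D3(BJ)/def2-SVP puts this step's reaction energy too high: on the same geometries ωB97M-V/def2-TZVP gives -3.2 kcal/mol. In electronic energy the step is therefore downhill, not uphill. At ωB97M-V/def2-TZVP the median reaction energy for this step's class would be about -5 kcal/mol in place of +0.9 kcal/mol, so over half of the steps counted for it are downhill, not uphill.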